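A: Here is the step, drawn with its labels: `C[N+:2](C)([C@@H:9](C1CCC1)[CH:5]=[CH2:7])[O-:6]>>C[N:2](C)[O:6][CH2:7]/[CH:5]=[CH:9]\C1CCC1`. C7-O6 is the bond to make and C9-N2 the bond to break.

B: What else changes in the drawing?

A: C5-C9 rises to a double bond and C7-C5 drops to a single bond. In the reactant N2 carries two methyl groups and a formal plus charge, O6 carries a formal minus charge, and C9 bears the cyclobutyl ring. In the product N2 and O6 are both neutral and remain bonded to each other, with O6 now attached to the methylene carbon C7.

B: What do we call it?

A: As drawn, from left to right, this step is a [2,3]-Meisenheimer rearrangement of an allylic amine oxide.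

B: Where do the structures come from?

A: The saddle point and the minima on both sides were optimised at B3LYP-D3(BJ)/def2-SVP. Every other level here is a single point on those structures.

B: Then the questions are open. How high is the barrier for this step? How far does that number differ when the basis set alone changes, and how far when the functional changes as well?

A: Energies are given in electronic energy at B3LYP-D3(BJ)/def2-SVP in the gas phase and a barrier is counted from the reactant at its lowest located minimum, unless something else is named.

B: Start with the basis set. What does that change do to the barrier?

A: With B3LYP-D3(BJ)/def2-SVP as the reference, B3LYP-D3(BJ)/def2-TZVP//B3LYP-D3(BJ)/def2-SVP gives a barrier, counted from the reactant at its lowest located minimum, that is 1.7 kcal/mol higher, in electronic energy in the gas phase.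

B: Now keep that basis set and change the functional.

A: With B3LYP-D3(BJ)/def2-SVP as the reference, PBE0-D3(BJ)/def2-TZVP//B3LYP-D3(BJ)/def2-SVP gives a barrier, counted from the reactant at its lowest located minimum, that is 5.5 kcal/mol higher, in electronic energy in the gas phase.

B: And the third functional in the series, on the same basis set?

A: With B3LYP-D3(BJ)/def2-SVP as the reference, ωB97M-V/def2-TZVP//B3LYP-D3(BJ)/def2-SVP gives a barrier, counted from the reactant at its lowest located minimum, that is 11.3 kcal/mol higher, in electronic energy in the gas phase.

B: Those are differences. What are the barriers themselves, taken in the same order?

A: Level after level on the same structures (the saddle point and the minima on both sides, from B3LYP-D3(BJ)/def2-SVP), the barrier in electronic energy above the reactant at its lowest located minimum in the gas phase reads 14.1 kcal/mol at B3LYP-D3(BJ)/def2-SVP, 15.8 kcal/mol at B3LYP-D3(BJ)/def2-TZVP, 19.6 kcal/mol at PBE0-D3(BJ)/def2-TZVP and 25.4 kcal/mol at ωB97M-V/def2-TZVP.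

B: Now the other end of the path. Where does the product lie relative to the reactant at each of these levels?

A: For the geometry's own level, the step has a reaction energy of -16.2 kcal/mol at B3LYP-D3(BJ)/def2-SVP in the gas phase, in electronic energy, between the reactant and the product, each at its lowest located minimum. With the change of basis set, the same pair of minima carries a reaction energy of -12.9 kcal/mol at B3LYP-D3(BJ)/def2-TZVP//B3LYP-D3(BJ)/def2-SVP in the gas phase, in electronic energy, between the reactant and the product, each at its lowest located minimum. The second functional in the series gives a reaction energy of -12.3 kcal/mol at PBE0-D3(BJ)/def2-TZVP//B3LYP-D3(BJ)/def2-SVP in the gas phase, in electronic energy, between the reactant and the product, each at its lowest located minimum. The third one gives a reaction energy of -11.9 kcal/mol at ωB97M-V/def2-TZVP//B3LYP-D3(BJ)/def2-SVP in the gas phase, in electronic energy, between the reactant and the product, each at its lowest located minimum.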